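`CC(C)(C)[S@@:2](=[O:8])[S:3][CH2:5]c1ccccc1F`

What sits on the reacting atoms? S2 bears a tert-butyl group and O8, and it is bonded to S3. S3 is bonded to C5, which bears H5 and an aryl ring with a fluorine ortho to C5. With labels, the step reads `CC(C)(C)[S@@:2](=[O:8])[S:3][CH2:5]c1ccccc1F>>CC(C)(C)[S:2][OH:8].Fc1ccccc1[CH:5]=[S:3]`. The step drawn here, read from left to right, is a syn elimination of a thiosulfinate over five centres, giving a thiocarbonyl compound and a sulfenic acid.

Which bonds have to change? H5-O8 forms, while H5-C5 and S3-S2 break; C5-S3 rises to a double bond and S2-O8 drops to a single bond. At the transition state the reacting atoms form a ring of five atoms.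

What should all this cost? The forecaster reasoned that the step trades a sulfur-sulfur single bond and a carbon-hydrogen bond for an oxygen-hydrogen bond and a carbon-sulfur pi bond. The forecaster thought carbon-sulfur pi bonds weak and sulfenic acids not especially stable. It expected an uphill step, and it expected conjugation with the aryl ring to ease that climb. The forecaster pictured a concerted cyclic hydrogen transfer with a weak sulfur-sulfur bond breaking, and it expected the barrier to stand somewhat above the reaction energy.

What must be fixed before any number means something? Which energy, which method, and counted from where. Unless the sentence names something else, read every energy as electronic energy at ωB97M-V/def2-TZVP on geometries from B3LYP-D3(BJ)/def2-SVP in the gas phase and every barrier as measured from the reactant at its lowest located minimum.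

How high is the saddle point, then? The calculation finds a 24.8 kcal/mol barrier above the reactant at its lowest located minimum, in electronic energy at ωB97M-V/def2-TZVP//B3LYP-D3(BJ)/def2-SVP in the gas phase. The blind forecast of 31.0 kcal/mol for the barrier in electronic energy above the reactant at its lowest located minimum at ωB97M-V/def2-TZVP//B3LYP-D3(BJ)/def2-SVP in the gas phase turned out 6.2 kcal/mol too high.

A zero deserves checking too. The path has its own starting minimum, a reference in its own right, and it yields a 24.8 kcal/mol barrier above the minimum at the reactant end of the path, in electronic energy at ωB97M-V/def2-TZVP//B3LYP-D3(BJ)/def2-SVP in the gas phase.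

Does the figure depend on the method applied to the fixed structures? One set of structures, the saddle point and the minima on both sides as optimised at B3LYP-D3(BJ)/def2-SVP, gives a barrier in electronic energy above the reactant at its lowest located minimum in the gas phase of 15.1 kcal/mol at B3LYP-D3(BJ)/def2-SVP, 19.3 kcal/mol at B3LYP-D3(BJ)/6-31G(d), 22.7 kcal/mol at M06-2X/def2-TZVP, 24.9 kcal/mol at ωB97X-D/def2-TZVP and 24.8 kcal/mol at ωB97M-V/def2-TZVP. How far does each step away from the geometry's own level reach? Set against B3LYP-D3(BJ)/def2-SVP, B3LYP-D3(BJ)/6-31G(d)//B3LYP-D3(BJ)/def2-SVP raises the barrier, counted from the reactant at its lowest located minimum, by 4.2 kcal/mol; both barriers are in electronic energy in the gas phase. Next, set against B3LYP-D3(BJ)/def2-SVP, M06-2X/def2-TZVP//B3LYP-D3(BJ)/def2-SVP raises the barrier, counted from the reactant at its lowest located minimum, by 7.6 kcal/mol; both barriers are in electronic energy in the gas phase. Then, set against B3LYP-D3(BJ)/def2-SVP, ωB97X-D/def2-TZVP//B3LYP-D3(BJ)/def2-SVP raises the barrier, counted from the reactant at its lowest located minimum, by 9.8 kcal/mol; both barriers are in electronic energy in the gas phase.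

Does a surrounding medium change the count? At B3LYP-D3(BJ)/def2-SVP, in electronic energy, a conductor-like polarizable continuum model of toluene in place of the gas phase moves the barrier, counted from the reactant at its lowest located minimum, by 0.4 kcal/mol: the two values count as about the same. For the second continuum treatment of that medium, at B3LYP-D3(BJ)/def2-SVP, in electronic energy, the SMD (solvation model based on density) continuum model of toluene in place of the gas phase moves the barrier, counted from the reactant at its lowest located minimum, by 0.1 kcal/mol: the two values count as about the same. Now a second solvent: at B3LYP-D3(BJ)/def2-SVP, in electronic energy, a conductor-like polarizable continuum model of acetonitrile in place of the gas phase moves the barrier, counted from the reactant at its lowest located minimum, by 0.7 kcal/mol: the two values count as about the same. For its other continuum treatment, at B3LYP-D3(BJ)/def2-SVP, in electronic energy, the SMD (solvation model based on density) continuum model of acetonitrile in place of the gas phase moves the barrier, counted from the reactant at its lowest located minimum, by 0.1 kcal/mol: the two values count as about the same.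

Where does the step lead? The two ends of the path carry a 15.3 kcal/mol reaction energy between the minima at the two ends of the path, in electronic energy at ωB97M-V/def2-TZVP//B3LYP-D3(BJ)/def2-SVP in the gas phase. The level of the geometries assigns a 5.5 kcal/mol reaction energy between the minima at the two ends of the path, in electronic energy at B3LYP-D3(BJ)/def2-SVP in the gas phase. The products as separate molecules yield a 19.0 kcal/mol reaction energy between the separate, relaxed molecules of the two sides, in electronic energy at ωB97M-V/def2-TZVP//B3LYP-D3(BJ)/def2-SVP in the gas phase. The blind forecast of 18.0 kcal/mol for the reaction energy in electronic energy between the separate, relaxed molecules of the two sides at ωB97M-V/def2-TZVP//B3LYP-D3(BJ)/def2-SVP in the gas phase turned out 1.0 kcal/mol too low, which counts as a hit.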